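The 3-cyanophenyl member is `C[C:6]1(C)[S:2][CH:3]=[CH:8][CH:1]=[C:7]1c1cccc(C#N)c1>>C[C:6](C)=[C:7](c1cccc(C#N)c1)/[CH:1]=[CH:8]\[CH:3]=[S:2]`, and the hydrogen member is `C[C:6]1(C)[CH:7]=[CH:1][CH:8]=[CH:3][S:2]1>>C[C:6](C)=[CH:7]/[CH:1]=[CH:8]\[CH:3]=[S:2]`. The pair shown is made of two reactions of a single class: from left to right as drawn, a six-electron ring opening of a 2H-thiopyran, in which the bond from sulfur to the saturated ring carbon breaks, to an open-chain thiocarbonyl compound with a cis middle double bond each time.

Both members share one skeleton and one set of atom labels. Each left-hand side is a six-membered ring holding one sulfur atom. Read from sulfur, the ring atoms are S2, C3, C8, C1, C7 and C6, with C6 bonded back to S2. C6 is the saturated ring carbon and carries two methyl groups. Each right-hand side is an open chain, with S2 at one end and C6 at the other. S2-C6 breaks, and no bond forms between atoms that stand unbonded on the left-hand side. S2-C3, C6-C7 and C1-C8 each rise to a double bond; C7-C1 and C8-C3 each drop to a single bond. The one group that is changed stands on C7. In the hydrogen member C7 carries a hydrogen atom; in the 3-cyanophenyl member it carries a phenyl ring, bonded through one ring carbon, with a cyano group at the meta position. C7 is itself an atom whose bonds change: a ring atom bonded to C6 and C1 on the left-hand side, a chain atom bonded to the same two on the right-hand side. The cyano group lies on the phenyl ring, away from all the atoms whose bonds change.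

Reactants and products keep their gas-phase structures, and the solvent model is applied to these in a single-point calculation; two reaction energies within 1.0 kcal/mol of each other are too close to call; otherwise the more negative one is named as the lower; right-hand side less left-hand side, taken between the reactant and the product, each at its lowest located minimum: that is either member's reaction energy; neither the kind of energy nor the level changes: each number is an electronic reaction energy at B3LYP-D3(BJ)/def2-SVP. In the gas phase the reaction energy of the 3-cyanophenyl member is 15.9 kcal/mol and that of the hydrogen member 10.9 kcal/mol; the hydrogen member's reaction energy is the lower of the two, by 5.0 kcal/mol. The 3-cyanophenyl member has a reaction energy of 14.6 kcal/mol in a conductor-like polarizable continuum model of acetonitrile, the hydrogen member one of 8.2 kcal/mol: the hydrogen member is lower in reaction energy by 6.4 kcal/mol. The hydrogen member's reaction energy less the 3-cyanophenyl member's equals the energy of an exchange on paper, in which the hydrogen member's reaction runs forwards and the 3-cyanophenyl member's backwards. Between the gas phase and the conductor-like model of acetonitrile the shifts in reaction energy are -1.3 kcal/mol for the 3-cyanophenyl member, -2.7 kcal/mol for the hydrogen member; the difference between the two changes by 1.4 kcal/mol, from -5.0 kcal/mol to -6.4 kcal/mol. For this class the count runs over 222 pairs, which draw on 205 reactions: a pair's difference changes by a median of 0.6 kcal/mol, against 1.5 kcal/mol for a reaction energy alone, both as sizes; in eight pairs out of ten the change is 1.3 kcal/mol or less; 181 pairs can be ranked in the gas phase, and in the conductor-like model of acetonitrile the ranking is unchanged in 173, reversed in none and lost, as too close, in 8; this pair is part of that count. If the pair is a new one of this class, the difference in the conductor-like model of acetonitrile can be put equal to the one in the gas phase, a rule that is off by 1.3 kcal/mol or less eight times out of ten; the ranking is kept in 173 of 181 ranked pairs; single reaction energies are shifted at least twice as much, 1.5 kcal/mol against 0.6 kcal/mol in the median; whether the continuum model is right in itself, these counts do not say. In this pair the difference changes by 1.4 kcal/mol, outside the rule's 1.3 kcal/mol; and the hydrogen member keeps the lower reaction energy from the gas phase to the conductor-like model of acetonitrile.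

How often such an estimate holds was counted on some computed cases of the class; for further cases it may hold less often.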